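`CC(C)O[C:9](=[O:2])[CH:1]=[C:7]=[O:4].c1csc([CH:3]=[O:10])c1>>CC(C)O[C:9]1=[CH:1][C:7](=[O:4])[O:10][C@@H:3](c2cccs2)[O:2]1`

`c1ccc([C:9]([CH:1]=[C:7]=[O:4])=[O:2])cc1.c1csc([CH:3]=[O:10])c1>>c1ccc([C:9]2=[CH:1][C:7](=[O:4])[O:10][C@H:3](c3cccs3)[O:2]2)cc1`

Each of the two reactions drawn here, read from left to right, is a [4+2] cycloaddition of an alpha-oxoketene with a carbonyl compound to a 1,3-dioxin-4-one.

Common to the two reactions are the aldehyde partner and the reacting skeleton of the other molecule. The aldehyde is a thiophene ring bearing a formyl group, with C3 as its carbonyl carbon and O10 as its carbonyl oxygen. The other molecule, in the isopropoxy member and in the phenyl member alike, holds a ketene unit, with C1 doubly bonded to C7 and C7 doubly bonded to O4; C1 is also joined to the carbonyl carbon C9, which bears O2. Two bonds form in each reaction: O2-C3, from that carbonyl oxygen to the aldehyde carbon, and C7-O10, from the ketene carbon to the aldehyde oxygen. No link between two atoms is severed outright. As drawn, C3-O10 drops to a single bond, O2-C9 drops to a single bond, C1-C7 drops to a single bond, and C9-C1 rises to a double bond. The one group that is changed stands on C9: an isopropoxy group, attached through its oxygen, in the isopropoxy member, and a phenyl ring, attached through a ring carbon, in the phenyl member. C9 is the end of neither new bond; it is directly joined to O2, which is. The products are six-membered rings with two ring oxygens. In each product, C3 carries hydrogen and the thiophene ring and stands between O2 and O10, C7 carries O4, and C9 carries the changed group and has C1 as its ring neighbour.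

A gap is called only where it is larger than 1.0 kcal/mol; the barriers are told in electronic energy, in the gas phase; one set of geometries, from B3LYP-D3(BJ)/def2-SVP, serves both levels; the zero of both barriers is the separated molecules. The barriers at M06-2X/def2-TZVP are 10.1 kcal/mol for the isopropoxy member and 6.4 kcal/mol for the phenyl member: the phenyl member has the lower one, by 3.7 kcal/mol. The isopropoxy member comes to a barrier of 8.3 kcal/mol at ωB97M-V/def2-TZVP, the phenyl member to one of 4.9 kcal/mol, a gap of 3.4 kcal/mol with the phenyl member as the lower. With the change of level the isopropoxy member's barrier moves by -1.8 kcal/mol and the phenyl member's by -1.5 kcal/mol; the phenyl member's barrier less the isopropoxy member's makes a gap of -3.7 kcal/mol before the change and of -3.4 kcal/mol after, a move of 0.3 kcal/mol. Across 628 counted pairs of 377 reactions in this class, the same change of level moves a barrier by 1.3 kcal/mol in the median and a pair's gap by 0.3 kcal/mol, sizes without sign; eight of ten gaps move by 0.6 kcal/mol or less; of the 302 pairs whose gap is called at M06-2X/def2-TZVP, the order is kept at ωB97M-V/def2-TZVP by 245, turned round by none and too close to call for 57; this pair is one of those counted. When a further pair of the class is taken up, the gap at ωB97M-V/def2-TZVP is estimated as the gap at M06-2X/def2-TZVP, plus or minus 0.6 kcal/mol in eight cases of ten; a single barrier is another matter: its median move, 1.3 kcal/mol, is at least twice the gap's, 0.3 kcal/mol; the 0.6 kcal/mol comes from the spread of the gaps' moves and holds nothing of the error of either level. With 0.3 kcal/mol, the move of this pair's gap lies within the 0.6 kcal/mol that eight of ten keep; the phenyl member has the lower barrier at M06-2X/def2-TZVP and at ωB97M-V/def2-TZVP alike: the order holds.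

How often such an estimate holds was counted on some computed cases of the class; for further cases it may hold less often.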